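`Fc1cccc([C:7]2=[CH:5][C:2](=[O:8])[C:6](=[O:1])[O:4]2)c1`

A meta-fluorophenyl group on C7, one hydrogen on C5, and the carbonyl oxygens O8 on C2 and O1 on C6 are the groups drawn at the reacting atoms of `Fc1cccc([C:7]2=[CH:5][C:2](=[O:8])[C:6](=[O:1])[O:4]2)c1>>Fc1cccc([C:7]([CH:5]=[C:2]=[O:8])=[O:4])c1.[C-:6]#[O+:1]`.

The step drawn here, read from left to right, is a loss of carbon monoxide from a furan-2,3-dione to an alpha-oxoketene.

The reactant is a five-membered ring of O4, C7, C5, C2 and C6, in which C5-C7 is the one ring double bond. Two ring bonds break, O4-C6 and C6-C2, and both end at C6. C6 leaves with O1 as carbon monoxide, drawn with a negative formal charge on C6 and a positive one on O1, and C6-O1 rises to a triple bond. O4 ends bonded to C7 alone, and O4-C7 rises to a double bond, the carbonyl group of the product that bears the meta-fluorophenyl group. C5-C7 drops to a single bond, and C2-C5 rises to a double bond. C2 ends with two neighbours, C5 and O8, each drawn with a double bond to it, and this atom is the ketene carbon.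

The geometries are those optimised in the gas phase, and a solvent model enters by single-point energies on them; a barrier is counted from the reactant at its lowest located minimum; the level is B3LYP-D3(BJ)/def2-SVP throughout, and the kind of energy is electronic. For this step a barrier of 28.1 kcal/mol in the gas phase stands beside one of 29.9 kcal/mol in a conductor-like polarizable continuum model of toluene: the change of medium shifts the barrier by +1.8 kcal/mol. Taking the 368 counted steps of the class together, the barrier shifts by a median of +1.7 kcal/mol, in eight of ten steps by +0.9 kcal/mol to +2.0 kcal/mol; this step, itself counted, lies within that span. When a further step of the class is taken up, the barrier in the conductor-like model of toluene is estimated as the one in the gas phase plus 1.7 kcal/mol, the margin being 0.8 kcal/mol, the farthest that the span runs from its median; what the margin covers is the shift's spread among the counted steps, not a model's error. With this step's own numbers the rule reads 28.1 kcal/mol plus 1.7 kcal/mol, or 29.8 kcal/mol; computed in the conductor-like model of toluene, the barrier is 29.9 kcal/mol, and that leaves 0.1 kcal/mol, inside the margin; had nothing been added, 1.8 kcal/mol would lie between the two.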